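`c1ccc([N+:6](=[CH2:4])[O-:7])cc1.O=C[CH:2]=[CH2:5]>>O=C[C@@H:2]1[O:7][N:6](c2ccccc2)[CH2:4][CH2:5]1`

`c1ccc([N+:6](=[CH2:4])[O-:7])cc1.O=[N+]([O-])[CH:2]=[CH2:5]>>O=[N+]([O-])[C@@H:2]1[O:7][N:6](c2ccccc2)[CH2:4][CH2:5]1`

Taken from left to right as drawn, the one reaction is a 1,3-dipolar cycloaddition of a nitrone to an alkene and so is the other.

Both reactions take the same nitrone as one partner: N6 carries the phenyl group, a double bond to the methylene carbon C4 and the negatively charged O7. The other partner on the left-hand side is an alkene with C5 as its methylene end and C2 as the carbon that bears a group. In the formyl member that group is formyl; in the nitro member it is nitro. The right-hand side of each reaction is one molecule, built on a five-membered ring of O7, N6, C4, C5 and C2. In both members the right-hand side has two bonds that the left-hand side lacks: C4-C5 forms between the nitrone carbon and the methylene end of the alkene, and O7-C2 forms between the nitrone oxygen and the alkene carbon that bears the group. C4-N6 and C5-C2 each drop to a single bond, and the formal charges on N6 and O7 are gone. The one group changed from one member to the other is the group on C2. It sits directly on an atom whose bonds change: on the left-hand side on the alkene carbon C2, on the right-hand side on the ring carbon C2, bonded to O7 and C5.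

Structures are not part of the comparison: reactants and products are those of B3LYP-D3(BJ)/def2-SVP, and so are the harmonic frequencies; a reaction energy is, for both members, the difference between the separate, relaxed molecules of the two sides, left-hand side subtracted from right-hand side; two reaction energies within 1.0 kcal/mol of each other are too close to call; otherwise the more negative one is named as the lower; the level B3LYP-D3(BJ)/def2-SVP and the gas phase are common to the four reaction energies; free energy is meant at 298.15 K, with each molecule as an ideal gas at 1 atm; both reactions join two molecules into one; the entropy lost with the free motion of two molecules enters only the free energy, with a plus sign.

For the reaction energy in electronic energy the calculation returns -34.4 kcal/mol for the formyl member and -39.9 kcal/mol for the nitro member: a difference of 5.5 kcal/mol, and the nitro member lies lower.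

In free energy the reaction energy of the formyl member is -17.3 kcal/mol and that of the nitro member -22.8 kcal/mol; the difference comes to 5.5 kcal/mol, and the lower value belongs to the nitro member.

On paper, the nitro member's reaction forwards and the formyl member's backwards add up to an exchange, whose energy is the nitro member's reaction energy less the formyl member's.

The shifts from electronic energy to free energy are +17.1 kcal/mol (the formyl member) and +17.1 kcal/mol (the nitro member); the difference is -5.5 kcal/mol both times: unchanged to the tenth.

From 353 reactions of this class 286 pairs were formed and counted: the median shift of a reaction energy is 17.5 kcal/mol in size, the median change of a difference 0.5 kcal/mol; eight in ten differences change by 1.0 kcal/mol or less; a lower member can be named in electronic energy in 195 pairs: in free energy the same member is lower in 174, the other in none, and the call is too close in 21; this pair was itself counted.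

If a further pair from the class is to be judged, the difference in electronic energy is kept as the estimate in free energy, with 1.0 kcal/mol either way covering eight cases out of ten; of the 195 ranked pairs the ranking survives in 174; single reaction energies are shifted at least twice as much, 17.5 kcal/mol against 0.5 kcal/mol in the median; the 1.0 kcal/mol reflects how the differences scatter, not how accurate the harmonic treatment is.

The rule holds exactly here: the difference is the same to the tenth at both settings; the nitro member stays the lower member, in electronic energy and in free energy.

How often such an estimate holds was counted on some computed cases of the class; for further cases it may hold less often.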